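`CO[C:8]1=[CH:9][C:5](=O)[C@H:6]1c1ccco1`

Bonds to keep track of, by label: C5-C6, C5-C9, C8-C6 and C9-C8, all in `CO[C:8]1=[CH:9][C:5](=O)[C@H:6]1c1ccco1>>CO/[C:8]([CH:9]=[C:5]=O)=[CH:6]\c1ccco1`. The step drawn here, read from left to right, is an electrocyclic ring opening of a cyclobutenone to a vinylketene.

Reactant first. It is a four-membered ring of four carbons, C5, C6, C8 and C9, and it is neutral as drawn, with no formal charges. C5 is the ring carbonyl carbon: it holds its oxygen by a double bond outside the ring and has single bonds to C6 and C9. C9 bears one hydrogen and is joined to C8 by the ring double bond. C8 bears the methoxy group through its oxygen. C6 is the one stereocentre as drawn: it bears one hydrogen and a furan ring, attached through the furan carbon next to the furan oxygen.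

The ring opens at a single place: C5-C6 breaks, the bond between the carbonyl carbon and the carbon carrying the furan ring. No bond forms between atoms that are apart in the reactant, and reactant and product are isomers. Three bonds change order in the same step: C5-C9 rises to a double bond, C8-C6 rises to a double bond, and C9-C8 drops to a single bond.

New in the product, `CO/[C:8]([CH:9]=[C:5]=O)=[CH:6]\c1ccco1`, are the ketene unit, with C5 doubly bonded to both C9 and its oxygen, and the alkene C8-C6, drawn with the methoxy group and the furan ring on the same side. C6 is now an alkene carbon bearing its hydrogen and the furan ring.

Counted from the minimum at the reactant end of the path; in this class one molecule passes through the saddle point; all at B3LYP-D3(BJ)/def2-SVP in the gas phase, the geometries and harmonic frequencies too. The energy that vibrations keep at absolute zero, the zero-point energy, differs between starting point and saddle point: that difference is added. A correction of -1.6 kcal/mol leads from 17.5 kcal/mol in electronic energy to 15.9 kcal/mol with zero-point energy. In the 96 reactions counted for this class the median correction is -1.6 kcal/mol, four in five from -1.8 kcal/mol to -1.4 kcal/mol. Among these reactions a correction of -1.6 kcal/mol brought the electronic barrier to the one with zero-point energy, within a margin of 0.2 kcal/mol, in at least four cases in five. Here: 15.9 kcal/mol with the median correction, 15.9 kcal/mol by the calculation: 0.0 kcal/mol apart, inside the margin.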